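The bonds to make and break are named by the reaction itself, `c1cc[n:3]cc1.C1CCC([CH2:7][Br:1])C1>>c1cc[n+:3]([CH2:7]C2CCCC2)cc1.[Br-:1]`: N3-C7 forms and C7-Br1 breaks. As drawn, from left to right, this step is a Menshutkin-type alkylation of an azine or azole at nitrogen by an alkyl halide. N3 is the ring nitrogen of the six-membered ring of `c1cc[n:3]cc1`. C7 is the methylene carbon of `[Br:1][CH2:7]C1CCCC1`; it carries Br1 and is joined to a five-membered carbon ring. Two neutral molecules enter, and two ions leave: the cation `c1cc[n+:3]([CH2:7]C2CCCC2)cc1`, with its formal positive charge on N3, and the bromide anion `[Br-]`.

How high is the saddle point between these two ends? Which kind of energy does that height refer to, and from which zero is it counted? All the answers describe one and the same saddle point. Here the level is ωB97M-V/def2-TZVP//B3LYP-D3(BJ)/ma-def2-SVP (with p functions on hydrogen) in a conductor-like polarizable continuum model of acetonitrile, energies are told in electronic energy and a barrier is measured from the separated molecules, save where something else is named; the geometries were optimised in that medium too.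

The bare electronic energy comes first, and the calculation places the saddle point at a barrier of 17.2 kcal/mol at ωB97M-V/def2-TZVP//B3LYP-D3(BJ)/ma-def2-SVP (with p functions on hydrogen) in a conductor-like polarizable continuum model of acetonitrile, in electronic energy, above the separated molecules. Zero-point energy is the vibrational energy that every molecule keeps in its lowest quantum state. With this term the saddle point lies at a barrier of 17.4 kcal/mol at ωB97M-V/def2-TZVP//B3LYP-D3(BJ)/ma-def2-SVP (with p functions on hydrogen) in a conductor-like polarizable continuum model of acetonitrile, in electronic energy with zero-point energy, above the separated molecules. The next kind is enthalpy, which places it at a barrier of 17.8 kcal/mol at ωB97M-V/def2-TZVP//B3LYP-D3(BJ)/ma-def2-SVP (with p functions on hydrogen) in a conductor-like polarizable continuum model of acetonitrile, in enthalpy, above the separated molecules. Free energy in its harmonic form then gives a barrier of 27.5 kcal/mol at ωB97M-V/def2-TZVP//B3LYP-D3(BJ)/ma-def2-SVP (with p functions on hydrogen) in a conductor-like polarizable continuum model of acetonitrile, in free energy (harmonic, 1 atm), above the separated molecules. Treating the low modes after Grimme, the calculation arrives at a barrier of 29.2 kcal/mol at ωB97M-V/def2-TZVP//B3LYP-D3(BJ)/ma-def2-SVP (with p functions on hydrogen) in a conductor-like polarizable continuum model of acetonitrile, in free energy (low modes after Grimme, 1 atm), above the separated molecules. The standard state remains. Moving it, the harmonic free energy stands at a barrier of 25.6 kcal/mol at ωB97M-V/def2-TZVP//B3LYP-D3(BJ)/ma-def2-SVP (with p functions on hydrogen) in a conductor-like polarizable continuum model of acetonitrile, in free energy (harmonic, 1 M), above the separated molecules. The same move with the low modes after Grimme yields a barrier of 27.3 kcal/mol at ωB97M-V/def2-TZVP//B3LYP-D3(BJ)/ma-def2-SVP (with p functions on hydrogen) in a conductor-like polarizable continuum model of acetonitrile, in free energy (low modes after Grimme, 1 M), above the separated molecules.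

Until now every count began from the separated molecules. The two partners also form a complex at the reactant end of the path, and this minimum offers a second zero. From this complex, the electronic energy of the saddle point amounts to a barrier of 20.8 kcal/mol at ωB97M-V/def2-TZVP//B3LYP-D3(BJ)/ma-def2-SVP (with p functions on hydrogen) in a conductor-like polarizable continuum model of acetonitrile, in electronic energy, above the complex of the two partners. The harmonic free-energy counterpart is a barrier of 22.7 kcal/mol at ωB97M-V/def2-TZVP//B3LYP-D3(BJ)/ma-def2-SVP (with p functions on hydrogen) in a conductor-like polarizable continuum model of acetonitrile, in free energy (harmonic, 1 M), above the complex of the two partners. With the low modes after Grimme, the complex yields a barrier of 21.4 kcal/mol at ωB97M-V/def2-TZVP//B3LYP-D3(BJ)/ma-def2-SVP (with p functions on hydrogen) in a conductor-like polarizable continuum model of acetonitrile, in free energy (low modes after Grimme, 1 M), above the complex of the two partners. The same two zeros also exist at the level used for the geometries. Counted from the complex of the two partners the barrier in electronic energy at B3LYP-D3(BJ)/ma-def2-SVP (with p functions on hydrogen) in a conductor-like polarizable continuum model of acetonitrile is 4.3 kcal/mol higher than counted from the separated molecules. The depth of the complex is no sharp number here: in a double-zeta basis close partners borrow each other's basis functions, and that lowers both the complex and the transition state by a few kcal/mol against the separated molecules.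

What remains is where the step leads: the cation and the bromide anion at the product end of the path. The calculation gives a reaction energy of -25.1 kcal/mol at B3LYP-D3(BJ)/ma-def2-SVP (with p functions on hydrogen) in a conductor-like polarizable continuum model of acetonitrile, in electronic energy, between the minima at the two ends of the path. The calculation finds a reaction energy of -21.6 kcal/mol at ωB97M-V/def2-TZVP//B3LYP-D3(BJ)/ma-def2-SVP (with p functions on hydrogen) in a conductor-like polarizable continuum model of acetonitrile, in electronic energy, between the minima at the two ends of the path.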